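The drawn structures define this case: `c1cc2c(CC[C@H]2NC[C:5]#[CH:7])c(OCc2cc3c(cc2)cccc3)c1.[N+:9](=[N-:8])=[N:3]c1ccc(OC)cc1>>c1c(ccc(OC)c1)-[n:3]1[c:5]([cH:7][n:8][n:9]1)CN[C@H]1c2c(CC1)c(ccc2)OCc1ccc2c(c1)cccc2`. On the left, the substrate carries a triple bond between C5 and C7. C7 bears a hydrogen, and C5 is joined to a methylene group. That methylene group is bonded to a secondary amine nitrogen, which sits on the saturated five-membered ring of a fused bicycle. The aromatic ring of that bicycle carries a naphthylmethyl ether. The anisyl azide carries the nitrogen chain N3, N9, N8, with the methoxyphenyl ring on N3, a formal positive charge on N9 and a formal negative charge on N8. On the right, C7-N8 and C5-N3 are new bonds, and the product holds a five-membered triazole ring. In that ring the methoxyphenyl group stands on N3 and the aminomethyl arm stands on C5, with N3 and C5 bonded to each other.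

Read left to right, the step is a cycloaddition of an azide to a terminal alkyne that gives the 1,5-triazole.

The drawings raise three questions: how high the barrier stands, how long C7-N8 is at the transition state, and how long C5-N3 is there. The forecaster was shown the drawings, the bonds that change, the method and the questions, and no number. The forecaster reasoned that the alkyne was unactivated and that neither partner would favour a strongly polar reaction. It reasoned that the main cost should be bending the azide and the alkyne away from linearity. The forecaster expected part of the binding between the partners to be lost in the tightly oriented arrangement needed for reaction. It also expected a small penalty from the aryl group and the aminomethyl arm on neighbouring atoms. The forecaster judged the barrier from these costs. For the forming bonds, the forecaster expected repulsion between the substituents on N3 and C5 to hold that pair slightly farther apart. It reasoned that the terminal pair C7 and N8 should approach more closely.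

Now the energies. Barriers are counted from the two partners' complex, as gas-phase electronic energy. The neural network potential OrbMol v2 produced energies and coordinates. The potential approximates ωB97M-V/def2-TZVPD. A small network taught on like steps at the potential's target DFT level corrected both geometries and energies.

The overall balance of the reaction is an energy of reaction of -66.6 kcal/mol between the path's two minima. For the climb, the computation finds a 24.3 kcal/mol barrier. The blind forecast of 24.0 kcal/mol for the barrier proved 0.3 kcal/mol too low. One conformer and arrangement of the partners was followed, and a lower one may exist.

The geometry of the saddle point remains. The charges and the Wiberg bond orders are from GFN2-xTB. The forming bonds show a bond order of 0.31 for C7-N8 at the transition state and a bond order of 0.21 for C5-N3. Within the alkyne and azide units the calculation gives a bond order of 2.56 for C7-C5, a bond order of 1.45 for N3-N9 and a bond order of 2.03 for N9-N8.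

The triazole ring offers a scale for the distances, with C7-N8 at 1.36 Å in the path's last minimum and C5-N3 measuring 1.36 Å at the path's product end. On the terminal carbon, the optimised structure shows a C7-N8 separation of 2.06 Å at the saddle point. The forecast of 2.12 Å for C7-N8 lay 0.06 Å too long. The bond on the internal carbon comes out with C5-N3 of length 2.22 Å at the saddle point. The guess of 2.20 Å for C5-N3 turned out 0.02 Å too short.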